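Here is what we have on the board: `COC[C:7]#[N+:3][N-:4]C.C1C[C:5](=[O:8])C1>>COC[C:7]1=[N:3][N:4](C)[C:5]2(CCC2)[O:8]1`. C7 carries a methoxymethyl group and is joined by a drawn triple bond to N3, which bears the formal plus charge. N3 is bonded to N4, which bears the formal minus charge and a methyl group. On the other side, C5 is a carbonyl carbon inside a four-membered ring: O8 is doubly bonded to it, and two ring methylene groups flank it. Partner A is `C[N-:4][N+:3]#[C:7]COC`, which bears N3, N4 and C7, and partner B is `[O:8]=[C:5]1CCC1`, which bears C5 and O8.

The step drawn here, read from left to right, is a 1,3-dipolar cycloaddition of a nitrile imine to a carbonyl group.

Now we compare the two sides of the arrow. The product holds a new five-membered ring beside the four-membered one. C5 belongs to both rings. Two bonds form: C7-O8 and N4-C5. O8-C5 drops to a single bond, and C7-N3 drops to a double bond. So we have several questions to put on the board. How many stages does the path have? How far have the new bonds come at the saddle point, and where does it lie between the two ends? What does each partner pay to get into shape? How high is the barrier?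

We begin with the path itself: the path runs in one stage. The optimised saddle point has C7-O8 at 2.10 Å and N4-C5 at 2.13 Å at the transition state. The finished ring has C7-O8 at 1.37 Å at the product end of the path and N4-C5 at 1.47 Å.

Next we want bond orders, and the bond orders are of Wiberg's kind, in the IAO basis. How far has each new bond come? The bond order of C7-O8 at the transition state, 0.23, is smaller than that of N4-C5, 0.33. The two forming bonds have made 28% of their change in bond order on average at the transition state. The bonds already present in the partners show C7-N3 with a bond order of 2.09, O8-C5 with a bond order of 1.58 and N4-N3 with a bond order of 1.38. Where does this put the saddle point between the two ends? The transition state is early.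

Which pairing of frontier orbitals is the narrower one? The gap from the HOMO of partner B to the LUMO of partner A at B3LYP-D3(BJ)/def2-SVP, 6.3 eV, is larger than the gap from the HOMO of partner A to the LUMO of partner B at B3LYP-D3(BJ)/def2-SVP, 5.2 eV.

We turn to energies, and unless something else is named, an energy here is an enthalpy at B3LYP-D3(BJ)/def2-SVP in the gas phase and a barrier is counted from the separated molecules. What does it cost to bend each partner into its saddle-point shape? The electronic distortion energy of partner A at B3LYP-D3(BJ)/def2-SVP in the gas phase, 17.6 kcal/mol, is larger than that of partner B, 7.9 kcal/mol. Against that cost stands an electronic interaction energy of -23.0 kcal/mol between the two distorted partners at the transition state at B3LYP-D3(BJ)/def2-SVP in the gas phase.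

How high is the barrier? One set of structures, the saddle point and the minima on both sides as optimised at B3LYP-D3(BJ)/def2-SVP, gives a barrier in enthalpy above the separated molecules in the gas phase of 3.2 kcal/mol at B3LYP-D3(BJ)/def2-SVP, 2.7 kcal/mol at PBE0-D3(BJ)/def2-SVP, 6.5 kcal/mol at PBE0-D3(BJ)/def2-TZVP and 9.4 kcal/mol at ωB97X-D/def2-TZVP.

And where does the step end? The calculation closes the step with a reaction energy that comes to -46.1 kcal/mol in enthalpy between the separate, relaxed molecules of the two sides at B3LYP-D3(BJ)/def2-SVP in the gas phase.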